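Trust nothing that is not drawn. At the reactant end of the path stand two molecules, `O=C=C(Cl)Cl` and `C#CC(C)(C)C(=O)C(F)(F)F`, and the step as a whole is `O=[C:7]=[C:9](Cl)Cl.CC(C)(C(=O)C(F)(F)F)[C:5]#[CH:1]>>CC(C)(C(=O)C(F)(F)F)[C:5]1=[CH:1][C:7](=O)[C:9]1(Cl)Cl`.

The step drawn here, read from left to right, is a [2+2] cycloaddition of a ketene with an alkyne to a cyclobutenone.

Check the drawing atom by atom. In the ketene, C7 carries the oxygen and is double-bonded to C9, and C9 carries both chlorines. In the alkyne, C1 is the terminal carbon with its hydrogen and C5 is the inner carbon of the triple bond. C5 also holds a quaternary carbon with two methyl groups and a ketone carbonyl, and that carbonyl carries the trifluoromethyl group. On the right of the arrow, C9 is bonded to C5 and C7 is bonded to C1. Two bonds form, then: C9-C5 and C7-C1. C9-C7 drops to a single bond. C1-C5 is drawn triple on the left and double on the right. The chlorines stay on C9, the oxygen stays on C7 and the hydrogen stays on C1. The quaternary carbon, its two methyl groups and the ketone carbonyl stand unchanged on both sides of the arrow. The product carries a four-membered ring. Its ring atoms are C1, C5, C7 and C9.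

The drawing gives two ends; the road between them has to come from the calculation. Each bond gets asked about in turn, and an answer counts only with a number attached. Unless something else is named, an energy here is an electronic energy at B3LYP-D3(BJ)/def2-SVP in the gas phase and a barrier is counted from the complex of the two partners. By bond order is meant the Wiberg bond order in the IAO basis.

Where does the transition state lie? The transition state is reached at 19% of the stretch of the path in which the bonds change. How far apart do C9 and C5 stand at that place, and C7 and C1? In the calculation, 19% of the way along the stretch of the path in which the bonds change, the electronic energy at B3LYP-D3(BJ)/def2-SVP in the gas phase lies 15.8 kcal/mol above the complex of the two partners; C9-C5 measures 2.84 Å (bond order 0.09), C7-C1 measures 1.81 Å (0.48). By the bond orders, is this transition state early or late? At the transition state the two forming bonds stand, on average, at 28% of their change in bond order; under 40% counts as early and over 60% as late, so it is early; the per cent of the stretch measures something else, the place on the way.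

How high is the barrier? The calculation comes to a barrier of 15.8 kcal/mol above the complex of the two partners, in electronic energy at B3LYP-D3(BJ)/def2-SVP in the gas phase. Beside it stands a barrier of 19.6 kcal/mol above the complex of the two partners, in electronic energy at ωB97M-V/def2-TZVP//B3LYP-D3(BJ)/def2-SVP in the gas phase.

The atoms C1, C5, C7 and C9 leave one matter open. Do C7-C1 and C9-C5 change together or one after the other? Along the path C7-C1 changes before C9-C5. At what place on the stretch does each bond pass the midpoint of its change? C7-C1 reaches half of its change at 20% of the stretch of the path in which the bonds change, and C9-C5 reaches half of its change at 67% of that stretch. The path runs in two stages through a single transition state, with no minimum between them.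

What do C9-C5 and C7-C1 measure at the other edge of that stretch? On the computed path, 99% of the way along the stretch of the path in which the bonds change, the electronic energy at B3LYP-D3(BJ)/def2-SVP in the gas phase lies 19.4 kcal/mol below the complex of the two partners; C9-C5 measures 1.67 Å (bond order 0.91), C7-C1 measures 1.48 Å (1.01). Yet at 99% of that stretch the path is not yet at its end: the energy there lies 33.9 kcal/mol above the minimum at the product end of the path. The step as drawn has a -53.3 kcal/mol reaction energy between the minima at the two ends of the path, in electronic energy at B3LYP-D3(BJ)/def2-SVP in the gas phase.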